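Which bonds are made when this diazo compound meets this imine, and what stands on the atoms that take part?

Start with the groups in the drawing, `C[CH:8]=[N+:6]=[N-:4].CS(=O)(=O)/[N:2]=[CH:1]/C>>CS(=O)(=O)[N:2]1[N:4]=[N:6][C@H:8](C)[C@H:1]1C`: C8 and C1 each carry one methyl group and one hydrogen, and N2 carries a methylsulfonyl group through its sulfur. As drawn, from left to right, this step is a 1,3-dipolar cycloaddition of a diazo compound to an imine.

On the left, the diazo compound is a chain of three atoms, C8, N6 and N4, linked by double bonds, with a formal positive charge on N6 and a formal negative charge on the terminal N4. The imine has a double bond between C1 and N2. On the right stands a single molecule, a five-membered ring of two carbons and three nitrogens, in the order N2, N4, N6, C8, C1, and it carries no formal charges. Two bonds are new: C8-C1 forms between the two carbons, and N4-N2 forms between the end nitrogen of the chain and the imine nitrogen. No bond is lost outright. C8-N6 drops to a single bond, and C1-N2 drops to a single bond. N2 has three neighbours in the product: N4, C1 and the sulfur of its group. C8 and C1 are both drawn as stereocentres in the product.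

One set of geometries, optimised at B3LYP-D3(BJ)/def2-SVP, serves both levels; by reaction energy is meant the difference between the separate, relaxed molecules of the two sides; electronic energies in the gas phase are used throughout. From B3LYP-D3(BJ)/def2-SVP to ωB97M-V/def2-TZVP this step's reaction energy goes from -25.0 kcal/mol to -27.5 kcal/mol; the shift is -2.5 kcal/mol. Among the 68 steps counted for this class, the same change of level shifts the reaction energy by -2.1 kcal/mol in the median, by -3.3 kcal/mol to -1.1 kcal/mol in eight of ten; among those counted, this step lies inside that span. For a further step in this class, take 2.1 kcal/mol off its reaction energy at B3LYP-D3(BJ)/def2-SVP to estimate the one at ωB97M-V/def2-TZVP, give or take 1.2 kcal/mol, that span's farthest reach from its median; such a margin covers the move from one level to the other and says nothing of the error left at the second. Worked on this step, -25.0 kcal/mol less 2.1 kcal/mol makes -27.1 kcal/mol, where ωB97M-V/def2-TZVP gives -27.5 kcal/mol, a gap of 0.4 kcal/mol, inside the margin.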